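Which new ring bond is the shorter at the saddle point? I write the reaction down before I answer anything: `C1N(C(=O)C(/[CH:5]=[CH:7]/c2sccc2)=O)CCN(c2c(cc(cc2)N2C[C@@H](OC2=O)CNC(=O)C)F)C1.[CH:3]1C[CH:1]=[CH:2][CH:8]=1>>[C@H:5]1(C(C(N2CCN(CC2)c2c(F)cc(cc2)N2C(O[C@@H](CNC(C)=O)C2)=O)=O)=O)[C@@H:7]([C@H:3]2[CH:8]=[CH:2][C@@H:1]1C2)c1sccc1`

I read the substrate. C5 and C7 are the alkene carbons. C5 carries a carbonyl carbon, and that carbonyl is joined to a second carbonyl, an amide on a ring nitrogen. C7 carries the thiophene ring. So the two alkene carbons bear different groups. The fluorinated benzene ring and the cyclic carbamate lie several bonds from C5. I set them aside.

Now the cyclopentadiene. C3 and C8 share one double bond. C2 and C1 share the other. C8 and C2 are joined by a single bond. A methylene carbon closes the ring between C3 and C1.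

As drawn, the step is a Diels-Alder reaction.

I list the changes. C7-C3 forms. C5-C1 forms. C5-C7 becomes a single bond. C3-C8 drops to a single bond. C2-C1 becomes single. C8-C2 becomes a double bond. The product holds a new six-membered carbon ring with a methylene bridge.

That leaves me with open questions. Do the new bonds match in length at the transition state? Which partner gives electrons? How large is the barrier? Where does the step finish? Both geometries and energies come from a neural network potential named OrbMol v2. The potential aims to copy ωB97M-V/def2-TZVPD. A small network trained on like steps at the potential's target DFT level corrected geometries and energies alike.

I go to the transition state and take the new bonds. C7-C3 at the saddle, 2.09 Å, is shorter than C5-C1, 2.31 Å.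

Lengths alone are too thin for me, so I turn to bond orders. The charges and the Wiberg bond orders come from GFN2-xTB. On the new bonds I read C7-C3 with a bond order of 0.38 in the transition structure and C5-C1 with a bond order of 0.26. The alkene of the substrate has C5-C7 with a bond order of 1.38. The cyclopentadiene ring has C3-C8 with a bond order of 1.42, C8-C2 with a bond order of 1.41 and C2-C1 with a bond order of 1.48.

Which partner gives electrons? The cyclopentadiene has given up electron density at the saddle point. And the substrate has taken up electron density at the transition state.

I turn to the energies.

Here barriers are counted from the complex of both partners, as gas-phase electronic energy.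

How large is the barrier? I arrive at a 20.1 kcal/mol barrier. Only one starting arrangement and conformer of the partners was followed.

Where does the step finish? The calculation closes it with a -18.6 kcal/mol reaction energy, between the minima at either end. The carbonyl group on the alkene lies under the diene (endo), and the other approach is not told here.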